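What can be read off the drawing before any number is asked for? The reactant `N[C:6](C[C:3](=O)[OH:9])=[O:8]` carries two carbonyl carbons joined through one methylene group. C6 is the amide carbon: it bears the amino group and is double-bonded to O8. C3 is the acid carbon: it bears its own carbonyl oxygen and the hydroxyl oxygen O9. In the product `N[C:6]1([OH:9])C[C:3](=O)[O:8]1` the hydroxyl group stands on C6, and O8 bridges C6 and C3 in a four-membered ring.

Which bonds must change between the two drawings? C6-O9 forms. C3-O8 forms. C3-O9 breaks. C6-O8 drops to a single bond. The four reacting atoms C3, O9, C6 and O8 themselves make a ring of four at the saddle point.

What would one expect from the structures alone? The forecaster reasoned that O8 attacks C3 as a nucleophile helped by the nitrogen lone pair, while it thought that the amino group would steady positive character at C6 as O9 approaches. It reasoned that C3 would accept its new bond readily, and that C6 would become receptive only once the amide had given up its delocalisation. The forecaster expected C3-O8 to be the tighter and further advanced of the two new bonds, and it expected C6-O9 to remain stretched. The forecaster pictured a cramped arrangement of small angles that no group would relieve, and it judged that the product should lie above the reactant. On the barrier the forecaster concluded that it would be very high.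

What has to be known next is the geometry at the saddle point. The calculation gives lengths of 1.79 Å for C6-O9 and 1.95 Å for C3-O8 and 2.03 Å for C3-O9 at the transition state. For the new bond at the amide carbon, the forecast of 2.00 Å for C6-O9 came out 0.21 Å too long. For the new bond at the acid carbon, the forecast of 1.75 Å for C3-O8 came out 0.20 Å too short.

Do lengths alone say how far a bond has come? A second measure is needed, and its meaning must be fixed: by bond order is meant the Wiberg bond order in the IAO basis, by charge the IAO charge, at B3LYP-D3(BJ)/def2-SVP on the data set's geometries. On the two bonds at C3 the calculation finds that at the transition state, C3-O8 is less advanced than C3-O9. In shares of the change, C3-O9 has made 73% of its change in bond order at the transition state, and C3-O8 has made 35% of its change in bond order. For the bond at C6, C6-O9 has made 48% of its change in bond order. On the two forming bonds set against each other: the blind forecast that C3-O8 would be further along than C6-O9 at the transition state has the numbers leaning against it: they put C6-O9 ahead, though not by enough on every measure for a firm call. Does the saddle point look like either side? By the calculation, the three forming and breaking bonds have made 52% of their change in bond order on average at the transition state, and this is a central transition state.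

Where does the charge sit in the four-membered ring? The calculation puts a charge of -0.65 e on O9 at the transition state and a charge of 0.55 e on C3.

Only now the energies, and a sceptic asks what kind they are. The convention is this: unless something else is named, an energy here is an electronic energy at B3LYP-D3/TZVP in the gas phase, and a barrier is counted from the reactant as the data set optimised it on its own. The energies are the RGD1 data set's own, at B3LYP-D3/TZVP; the set assigned the saddle point to this reaction with a trained classifier and reports no path followed from it at a DFT level; bond orders and charges are ours, at B3LYP-D3(BJ)/def2-SVP on the data set's geometries.

How high is the climb? The calculation gives a barrier of 80.6 kcal/mol in electronic energy at B3LYP-D3/TZVP in the gas phase (above the reactant as the data set optimised it on its own). On this number, the blind forecast of 48.0 kcal/mol for the barrier in electronic energy at B3LYP-D3/TZVP in the gas phase (above the reactant as the data set optimised it on its own) came out 32.6 kcal/mol too low. How do the two sides compare? The calculation gives a reaction energy of 33.3 kcal/mol in electronic energy at B3LYP-D3/TZVP in the gas phase (between the molecules of the two sides, each as the data set optimised it on its own). What remains is the way back from the ring, for which the calculation gives a reverse barrier of 47.3 kcal/mol in electronic energy at B3LYP-D3/TZVP in the gas phase (above the product as the data set optimised it on its own).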